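Look at the two molecules as drawn before you think about any energy. The diene `[CH2:6]=[CH:1][C:7](=[CH2:9])Cl` carries a chlorine on C7, an inner carbon of its four-carbon chain; the ends C6 and C9 are plain methylene groups. Its partner `O=C1C=CC(=O)[C:3](Cl)=[CH:2]1` is a six-membered ring with two carbonyl groups. Of the ring's two double bonds, the one that reacts is C2-C3. C3 bears a chlorine, C2 bears a hydrogen, and each of them sits next to a carbonyl carbon.

What has to happen? C6-C2 forms and C9-C3 forms. C6-C1, C7-C9 and C2-C3 each drop to a single bond, while C1-C7 rises to a double bond. The reacting atoms form a ring of six atoms at the transition state, which is endo, and the product is `O=C1C=CC(=O)[C@@]2(Cl)CC(Cl)=CC[C@@H]12`.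

How high is the barrier, and which number do you mean when you say that? You need a convention before any number: what follows is electronic energy at ωB97M-V/def2-TZVP on geometries from B3LYP-D3(BJ)/def2-SVP in the gas phase wherever nothing else is named, with each barrier counted from the separated molecules. For the saddle point the calculation then gives a barrier in electronic energy above the separated molecules at ωB97M-V/def2-TZVP//B3LYP-D3(BJ)/def2-SVP in the gas phase that comes to 14.8 kcal/mol.

Now change the kind of energy, one step at a time. With the vibrations of the molecules counted in, you get a barrier in electronic energy with zero-point energy above the separated molecules at ωB97M-V/def2-TZVP//B3LYP-D3(BJ)/def2-SVP in the gas phase that comes to 16.3 kcal/mol. The enthalpy of activation is the difference in heat content between the transition state and the starting point, thermal terms included. Here it appears as a barrier in enthalpy above the separated molecules at ωB97M-V/def2-TZVP//B3LYP-D3(BJ)/def2-SVP in the gas phase that comes to 15.6 kcal/mol.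

And the free energy? The harmonic treatment yields a barrier in free energy (harmonic, 1 atm) above the separated molecules at ωB97M-V/def2-TZVP//B3LYP-D3(BJ)/def2-SVP in the gas phase that comes to 30.1 kcal/mol. Treat the low modes in the other way and you read a barrier in free energy (low modes after Grimme, 1 atm) above the separated molecules at ωB97M-V/def2-TZVP//B3LYP-D3(BJ)/def2-SVP in the gas phase that comes to 30.6 kcal/mol. What does the standard state do? Keep the harmonic treatment, change the standard state, and you have a barrier in free energy (harmonic, 1 M) above the separated molecules at ωB97M-V/def2-TZVP//B3LYP-D3(BJ)/def2-SVP in the gas phase that comes to 28.2 kcal/mol.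

That was the kind of energy. From where do you count? There is a second starting point to try. From it the same saddle point has a barrier in electronic energy above the complex of the two partners at ωB97M-V/def2-TZVP//B3LYP-D3(BJ)/def2-SVP in the gas phase that comes to 18.9 kcal/mol. In free energy from that starting point you find a barrier in free energy (harmonic, 1 M) above the complex of the two partners at ωB97M-V/def2-TZVP//B3LYP-D3(BJ)/def2-SVP in the gas phase that comes to 23.0 kcal/mol.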